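How high is the barrier to the ring closure drawn here? The step reads as follows: `[Au+:4]<-1(<-[C:2]2N(c3c(C)cccc3C)C=CN2c2c(cccc2C)C)<-[CH:1]#[C:3]1CN[C:6](=[O:5])Cn1ccc(c1)C(=O)c1ccc(cc1)C(C)(C)C>>[Au:4](<-[C:2]1N(c2c(cccc2C)C)C=CN1c1c(C)cccc1C)/[CH:1]=[C:3]1/[O:5][C:6](=[NH+]C1)Cn1cc(C(c2ccc(cc2)C(C)(C)C)=O)cc1`. The step is the attack of an amide oxygen on an alkyne bound to gold. At the start Au4 bears a dixylyl imidazolylidene carbene. Its other partner is the alkyne C1-C3, held side-on, with a hydrogen on C1 and a methylene on C3. That methylene leads to the amide nitrogen, and C6 carries O5 as the carbonyl oxygen. From C6 a second methylene runs to the pyrrole nitrogen, and the pyrrole ring bears a ketone with a para-tert-butylphenyl group. As the drawing has it, C3-O5 forms while Au4-C3 breaks, and the end form holds a five-membered ring of C3, O5, C6, the amide nitrogen and the methylene carbon. Behind the coordinates and energies stands a neural network potential, OrbMol v2. The system holds a single positive charge overall, and no counterion was included.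

The forecaster saw the structures, the type of step, the method and a remark on the start, and no number. The forecaster took the carbene for a strong donor whose xylyl groups shielded gold yet left the outer face of the alkyne open, and it judged that gold would stay firmly on C1 and slip easily from the side-on to the end-on hold. It reasoned that this donation tempered the electrophilicity of the alkyne only a little, while the single positive charge kept it well activated. C3, the internal carbon bearing the methylene, seemed the better site for positive charge, and attack there closed a five-membered ring outward from the alkyne with no costly rotation about the amide bond. The costs it counted were bending the alkyne, tightening the small ring and slipping the metal. With a good nucleophile and charge moving onto an oxazolinium-like unit, it judged the step clearly downhill and placed the saddle point fairly early to midway. In the gas phase, it reasoned, charge spreading into the ring helped the step, whereas folding of the pyrrolyl ketone arm might stabilise the start and add a little to the barrier. At the saddle point it pictured C3-O5 still long and gold largely slipped onto C1.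

The calculation gives the forming and breaking contacts first. C3-O5 is 2.04 Å in the transition structure and 1.49 Å in the second minimum. Au4-C3 is 2.26 Å in the first minimum, 2.65 Å in the transition structure and 2.87 Å in the second minimum. Au4-C1 moves from 2.19 Å in the first minimum to 2.10 Å at the saddle point and to 2.05 Å in the second minimum. The alkyne and carbonyl bonds move along with them. At the saddle point C1-C3 reads 1.25 Å; it is 1.22 Å in the first minimum and 1.31 Å in the second minimum. O5-C6 passes from 1.21 Å through 1.24 Å in the transition state to 1.29 Å. The angle Au4-C1-C3 reads 102° at the transition state, against 77° in the first minimum and 116° in the second minimum. OrbMol v2 was fitted to ωB97M-V/def2-TZVPD, and a small network taught at this level on similar steps corrected its electronic energies. One further geometric entry remains: the angle C2-Au4-C1 is 174° at the transition state and 169° in the second minimum. The scale is gas-phase electronic energy, from the starting form. The step passes through a saddle point 9.4 kcal/mol above the start. The barrier rests on one starting conformer. The end lies at -0.3 kcal/mol against the start, which counts as level. At this level of theory, that falls short of the clearly downhill step the forecaster expected. For the barrier the forecast stood at 11.0 kcal/mol, 1.6 kcal/mol too high. On C3-O5 at the saddle the forecaster offered 2.05 Å, which is 0.01 Å too long. For Au4-C3 at the saddle the guess, 2.65 Å, equals what was computed.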